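What did the forecaster have to go on? Two drawn molecules, the drawn product, the list of bonds that change, and the method to be used. It had no energy, no length, no bond order and no charge from any calculation.

Which molecules are these? The whole step is `Cl/[CH:6]=[CH:3]/[CH:1]=[CH2:7].C1CC1[CH:8]=[O:5]>>Cl[C@H:6]1[CH:3]=[CH:1][CH2:7][C@@H:8](C2CC2)[O:5]1`. In the naming used from here on, partner A is `[CH2:7]=[CH:1]/[CH:3]=[CH:6]/Cl`, which bears C1, C3, C6 and C7, and partner B is `[O:5]=[CH:8]C1CC1`, which bears O5 and C8. The chlorine atom stands on C6, and C7 is the unsubstituted methylene end of the four-carbon chain. The cyclopropyl ring hangs on C8, the carbonyl carbon. C7-C8 forms and C6-O5 forms, and the product is a six-membered ring that holds one oxygen atom. In the drawn structures C1-C3 rises to a double bond, while C7-C1, C3-C6 and C8-O5 drop to single bonds.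

How did the forecaster reason about the two new bonds? The forecaster reasoned that C8 was the electrophilic site of the aldehyde. It thought that C7 was the exposed end of the chain, and that the chlorine atom would push electron density toward C7 while leaving C6 a poorer nucleophile. The carbon-carbon bond was therefore expected to be the further advanced of the two. The oxygen atom was expected to stand at a clearly greater distance from C6 at the saddle point.

How did it reason about the barrier? The forecaster judged that neither molecule carried a group that would help the reaction along. It thought that the cyclopropyl group would do nothing to change that. It expected a further cost in free energy from joining two free molecules into one. A sluggish thermal reaction was expected.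

Where on the path did it place the saddle point? The forecaster pictured one bond well on its way and the other only starting. It concluded that the transition state should lie midway along the path.

Now the optimised saddle point, where the reacting atoms form a ring of six atoms in the endo arrangement. How long is the carbon-carbon contact? The optimised geometry has C7-C8 at 1.99 Å at the transition state. On this length, the forecast of 2.05 Å for C7-C8 came out 0.06 Å too long, which counts as a hit.

How long is the contact between carbon and oxygen? The same structure shows C6-O5 at 2.04 Å. The forecast of 2.40 Å for C6-O5 came out 0.36 Å too long.

How far have the bonds come? A word on the quantities: the bond orders are of Wiberg's kind, in the IAO basis and the charges are IAO charges, at B3LYP-D3(BJ)/def2-SVP. By that count, C7-C8 has covered 50% of the way to its product bond order at the transition state, and C6-O5 has covered 32% of the way to its product bond order. For the pair, the two forming bonds have made 41% of their change in bond order on average. As to the place of the saddle point on the path, the blind forecast that the transition state would be central holds: the transition state is central.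

What happens to the bonds that were already there? Along the carbon chain the analysis finds a bond order of 1.37 for C7-C1 at the transition state, a bond order of 1.44 for C1-C3 and a bond order of 1.42 for C3-C6. The carbonyl bond stands at a bond order of 1.40 for C8-O5.

Does charge pass between the two molecules? In the calculation, partner A has given up 0.19 e of charge at the transition state.

How high is the climb? The convention for the energies is this: barriers are counted from the separated molecules; unless something else is named they are given in free energy (harmonic, 1 M), in the gas phase, at M06-2X/def2-TZVP//B3LYP-D3(BJ)/def2-SVP. The cycloaddition ends with a -9.7 kcal/mol reaction energy in free energy (harmonic, 1 M) between the separate, relaxed molecules of the two sides at M06-2X/def2-TZVP//B3LYP-D3(BJ)/def2-SVP in the gas phase. To get there the pair has to cross a 41.2 kcal/mol barrier in free energy (harmonic, 1 M) above the separated molecules at M06-2X/def2-TZVP//B3LYP-D3(BJ)/def2-SVP in the gas phase. Concerning that height, the blind forecast of 32.0 kcal/mol for the barrier in free energy (harmonic, 1 M) above the separated molecules at M06-2X/def2-TZVP//B3LYP-D3(BJ)/def2-SVP in the gas phase came out 9.2 kcal/mol too low.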